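The bonds of this step change in a ring of five reacting atoms at the saddle point, and you can read those atoms off the labels of the reaction as drawn: `CC(=O)[C:7](=[CH2:3])[CH2:6][O:4][S@:1](=O)C(C)(C)C>>CC(=O)[C:7]([CH2:3][S:1](=O)(C(C)(C)C)=[O:4])=[CH2:6]`. The step drawn here, read from left to right, is a [2,3] rearrangement of an allyl sulfinate to an allyl sulfone. What is the starting molecule? Its chain runs from the methylene end C3 through a double bond to C7, then to the methylene carbon C6, then to O4 and on to S1. C7 carries an acetyl group. S1 carries a tert-butyl group and a doubly bonded oxygen, and it is drawn as a stereocentre. Which bonds change? C6-O4 breaks and C3-S1 forms. C3-C7 drops to a single bond, and C7-C6 rises to a double bond. What happens at O4-S1? It rises to a double bond. In the product, S1 bears two doubly bonded oxygens, the tert-butyl group and C3, and C6 is the new methylene end. The two barriers are taken from the reactant at its lowest located minimum; one level serves throughout, B3LYP-D3(BJ)/def2-SVP in the gas phase, for geometries and harmonic frequencies too; in this class one molecule passes through the saddle point. To the electronic barrier is added the change in zero-point energy, the energy that a molecule's vibrations keep even at absolute zero. This step's correction, -1.0 kcal/mol, is the barrier with zero-point energy, 28.9 kcal/mol, less the electronic barrier, 29.9 kcal/mol. Among 98 steps of this class the correction runs from -1.5 kcal/mol to -0.9 kcal/mol in four cases of five, with -1.2 kcal/mol as its median; the step told here lies inside that range. Take 1.2 kcal/mol off a further step's electronic barrier to estimate its barrier with zero-point energy; of the class's counted steps at least four in five lay within the margin, 0.3 kcal/mol. Here: 29.9 kcal/mol less 1.2 kcal/mol leaves 28.7 kcal/mol, against 28.9 kcal/mol computed: 0.2 kcal/mol apart, inside the margin.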